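Look first at what is drawn in `Fc1ccccc1/[CH:5]=[CH:4]/[CH2:8][O:6][CH:2]=[CH2:1]`. C5 carries a benzene ring with a fluorine on the carbon next to the point of attachment, and it also carries one hydrogen. C5 is joined by a double bond to C4. C4 is bonded to the methylene carbon C8, and C8 holds the oxygen O6. On the other side of O6 sits C2, which is joined by a double bond to the terminal methylene carbon C1. So you have a chain of six atoms, C5, C4, C8, O6, C2 and C1, with a double bond at each end and the aryl ring on one terminus.

What has to change? Read the reaction from its two ends: `Fc1ccccc1/[CH:5]=[CH:4]/[CH2:8][O:6][CH:2]=[CH2:1]>>Fc1ccccc1[C@@H:5]([CH2:1][CH:2]=[O:6])[CH:4]=[CH2:8]`. C1-C5 forms and O6-C8 breaks. C2-O6 rises to a double bond, and C8-C4 rises to a double bond. C1-C2 drops to a single bond, and C4-C5 drops to a single bond. In the product, C5 carries four different groups: the hydrogen, the aryl ring, a vinyl group made of C4 and C8, and the methylene carbon C1, which is bonded to the aldehyde carbon C2.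

Where is the fork, then? The bonds give you none: both paths make and break the same ones, and in each the reacting atoms form a ring of six atoms at the transition state. The paths go by the shape of that ring, chair on one and boat on the other. As drawn, the chair path ends in `[CH2:8]=[CH:4][C@H:5]([CH2:1][CH:2]=[O:6])c1ccccc1F` and the boat path in `[CH2:8]=[CH:4][C@@H:5]([CH2:1][CH:2]=[O:6])c1ccccc1F`, but these two are mirror images, and since the reactant is achiral, each path gives both.

Before any calculation, what should the shape do? The forecaster reasoned that the chair would keep the two fragments staggered. The forecaster thought that the chair would hold the aryl ring on C5 away from the vinyl ether fragment. The forecaster argued that the boat would bring the two termini into eclipsed contact. The forecaster reasoned that the aryl ring would then come closer to the oxygen-bearing fragment. The forecaster judged that the ortho fluorine would interact similarly in both geometries. The forecaster expected that the chair transition state would lie below the boat, and it guessed a size for that gap.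

The level is ωB97M-V/def2-TZVP//B3LYP-D3(BJ)/def2-SVP in the gas phase and the energies are given in electronic energy, unless something else is named; a barrier is counted from the reactant at its lowest located minimum. First the barriers on the two paths: the blind forecast that the chair path would have the lower barrier holds: the barrier in electronic energy above the reactant at its lowest located minimum at ωB97M-V/def2-TZVP//B3LYP-D3(BJ)/def2-SVP in the gas phase on the chair path, 33.2 kcal/mol, is lower than that on the boat path, 37.6 kcal/mol. Now the gap. The blind forecast of 4.0 kcal/mol for the gap by which the chair path would lie below the other, both barriers taken in electronic energy above the reactant at its lowest located minimum at ωB97M-V/def2-TZVP//B3LYP-D3(BJ)/def2-SVP in the gas phase, came out 0.4 kcal/mol too small, which counts as a hit.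

And the fork itself? The chair path is favoured over the boat path, of the paths computed. The barrier in electronic energy above the reactant at its lowest located minimum at ωB97M-V/def2-TZVP//B3LYP-D3(BJ)/def2-SVP in the gas phase of the boat path lies 4.4 kcal/mol above that of the chair path.

Now go inside the two transition states. The bond orders are of Wiberg's kind, in the IAO basis, at B3LYP-D3(BJ)/def2-SVP. Where does each saddle point sit on its path? The transition state is central in both paths. Take the bond that breaks, O6-C8, on the chair path: O6-C8 has made 60% of its change in bond order at the chair transition state. What about the bond that forms? At the chair transition state, O6-C8 is further along than C1-C5. Turn to the boat path and ask the same two questions. O6-C8 has made 65% of its change in bond order at the boat transition state, and at the boat transition state, C1-C5 is less advanced than O6-C8.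

Now set the two saddle points side by side. The two paths are about the same in the mean share of their change in bond order that the two forming and breaking bonds have made and the share of its change in bond order that C1-C5 has made, all at the transition state. Where do they part? The synchronicity at the boat transition state, 0.59, is smaller than that at the chair transition state, 0.66.

And the far side of the fork, the two products? The reaction energy in electronic energy between the separate, relaxed molecules of the two sides at ωB97M-V/def2-TZVP//B3LYP-D3(BJ)/def2-SVP in the gas phase on the chair path, -14.6 kcal/mol, and that on the boat path, -14.6 kcal/mol, are about the same.

One pair of barriers remains for you to hold against the gap you have just seen. The barrier in electronic energy above the reactant at its lowest located minimum at B3LYP-D3(BJ)/def2-SVP in the gas phase on the chair path, 28.1 kcal/mol, is lower than that on the boat path, 31.1 kcal/mol.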